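Student: When somebody quotes the barrier of this cycloaddition, which number do they mean?

Tutor: Look at the drawn structures before any number. The diene `[CH2:1]=[CH:5]/[CH:3]=[CH:9]\Cl` carries a chlorine on its end carbon C9, while its other end, C1, is a plain methylene. The partner `[CH2:4]=[CH:7]C=O` bears an aldehyde group on C7, and C4 is its free methylene end. In the step, C1-C4 forms and C9-C7 forms, so a six-membered carbon ring closes. C1-C5 drops to a single bond, C3-C9 drops to a single bond, C4-C7 drops to a single bond, and C5-C3 rises to a double bond. The product `O=C[C@@H]1CCC=C[C@@H]1Cl` has chlorine and aldehyde on neighbouring ring carbons. The path treated is the exo one, with the reacting atoms in a ring of six.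

What would one expect from these structures alone? The forecaster reasoned that the aldehyde makes C4 the electrophilic end and that C1 should be the diene's richest end. It expected this pairing to keep the climb ordinary for an activated alkene. It thought that the exo approach and the chlorine close to the aldehyde would push the climb up somewhat. For the energy released, the forecaster argued that the trade of two pi bonds for two sigma bonds should pay well. It expected the neighbouring chlorine and aldehyde, and the diene's lost conjugation, to trim that release.

Now a convention is needed: the level is ωB97M-V/def2-TZVP//B3LYP-D3(BJ)/def2-SVP in the gas phase and the energies are given in electronic energy, unless something else is named; a barrier is counted from the separated molecules. For the saddle point the calculation gives a barrier of 25.9 kcal/mol in electronic energy above the separated molecules at ωB97M-V/def2-TZVP//B3LYP-D3(BJ)/def2-SVP in the gas phase. On that height, the blind forecast of 21.0 kcal/mol for the barrier in electronic energy above the separated molecules at ωB97M-V/def2-TZVP//B3LYP-D3(BJ)/def2-SVP in the gas phase was 4.9 kcal/mol too low. The product side comes with a -45.6 kcal/mol reaction energy in electronic energy between the separate, relaxed molecules of the two sides at ωB97M-V/def2-TZVP//B3LYP-D3(BJ)/def2-SVP in the gas phase. The blind forecast of -34.0 kcal/mol for the reaction energy in electronic energy between the separate, relaxed molecules of the two sides at ωB97M-V/def2-TZVP//B3LYP-D3(BJ)/def2-SVP in the gas phase was 11.6 kcal/mol too high.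

That is one answer to your question, and the same saddle point has others. Start with the zero of the count. The two molecules can meet in a complex, and from that starting point one finds a barrier of 24.3 kcal/mol in electronic energy above the complex of the two partners at ωB97M-V/def2-TZVP//B3LYP-D3(BJ)/def2-SVP in the gas phase. At the level of the geometries themselves, the barrier in electronic energy at B3LYP-D3(BJ)/def2-SVP in the gas phase counted from the complex of the two partners and that counted from the separated molecules lie 0.9 kcal/mol apart, which counts as about the same. Keep basis-set superposition in mind: with a double-zeta basis, partners that sit close use each other's basis functions, so the complex and the saddle point both come out a few kcal/mol too low relative to the separated molecules.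

Next, keep the geometries and change the level. Side by side, on the geometries optimised at B3LYP-D3(BJ)/def2-SVP, the saddle point's and those of the minima on both sides, the barrier in electronic energy above the separated molecules in the gas phase comes to 17.5 kcal/mol at B3LYP-D3(BJ)/def2-SVP, 21.4 kcal/mol at M06-2X/6-31G(d), 24.5 kcal/mol at M06-2X/def2-TZVP, 19.1 kcal/mol at PBE0-D3(BJ)/def2-TZVP and 25.9 kcal/mol at ωB97M-V/def2-TZVP. Each can be set against the geometry's own level. In the first case, in electronic energy in the gas phase, the change from B3LYP-D3(BJ)/def2-SVP to PBE0-D3(BJ)/def2-TZVP//B3LYP-D3(BJ)/def2-SVP raises the barrier, counted from the separated molecules, by 1.6 kcal/mol. With another functional, in electronic energy in the gas phase, the change from B3LYP-D3(BJ)/def2-SVP to M06-2X/6-31G(d)//B3LYP-D3(BJ)/def2-SVP raises the barrier, counted from the separated molecules, by 3.9 kcal/mol. Finally, in electronic energy in the gas phase, the change from B3LYP-D3(BJ)/def2-SVP to M06-2X/def2-TZVP//B3LYP-D3(BJ)/def2-SVP raises the barrier, counted from the separated molecules, by 6.9 kcal/mol.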